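`C/[CH:6]=[S+:4]/[O-:5].C[C:9]#[C:7]c1ccoc1>>C[C@@H:6]1[S:4][O:5][C:9](C)=[C:7]1c1ccoc1`

`C/[CH:6]=[S+:4]/[O-:5].C[C:9]#[C:7]Br>>C[C@@H:6]1[S:4][O:5][C:9](C)=[C:7]1Br`

As drawn, from left to right, either reaction is a 1,3-dipolar cycloaddition of a sulfine (a thiocarbonyl oxide) to an alkyne.

Single change between the two: C7 of the alkyne carries a 3-furyl group in the 3-furyl member and a bromine atom in the bromo member. The 3-furyl group is a furan ring, five-membered with one oxygen, joined to C7 through a ring carbon one atom removed from that oxygen. The changed group sits directly on a reacting atom: C7 gains a bond in both members.

Everything else is shared. The sulfine is the same molecule in both: C6 carries one hydrogen and a methyl group and is double-bonded to S4, which has a positive formal charge and holds O5, which has a negative one. C9, the other alkyne carbon, carries a methyl group. Two bonds form, C6-C7 and O5-C9. No bond breaks outright. C6-S4 drops to a single bond, and C7-C9 drops from a triple to a double bond. Each product is a neutral five-membered ring running C6, S4, O5, C9, C7, with the double bond between C7 and C9. C6 is now a stereocentre, drawn with one configuration, and the changed group stays on C7, right beside it in the ring.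

One set of geometries, from the gas phase, serves both media; both members' barriers are counted from the separated molecules; no lower barrier is named where the two lie within 1.0 kcal/mol; all barriers here are electronic energies from one level, B3LYP-D3(BJ)/def2-SVP.

In the gas phase one finds a barrier of 11.5 kcal/mol for the 3-furyl member and of 9.7 kcal/mol for the bromo member; the bromo member's is the lower by 1.8 kcal/mol.

The 3-furyl member comes to a barrier of 13.6 kcal/mol in a conductor-like polarizable continuum model of toluene, the bromo member to one of 11.6 kcal/mol: the two lie 2.0 kcal/mol apart, and the bromo member has the lower barrier.

The change from the gas phase to the conductor-like model of toluene moves the 3-furyl member's barrier by +2.1 kcal/mol and the bromo member's by +1.9 kcal/mol; the gap, the bromo member's barrier less the 3-furyl member's, goes from -1.8 kcal/mol to -2.0 kcal/mol: a move of 0.2 kcal/mol.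

Among 562 counted pairs that 457 reactions of the class form, the same change of medium moves a barrier by 1.6 kcal/mol in the median and a pair's gap by 0.2 kcal/mol, sizes without sign; eight of ten gaps move by 0.5 kcal/mol or less; where the gap is called in the gas phase, in 276 pairs, the order holds in the conductor-like model of toluene in 243, turns in none and is too close to call in 33; the count takes in this pair too.

As for a further pair of this class, the estimate of the gap in the conductor-like model of toluene is the gap in the gas phase, to within 0.5 kcal/mol in eight cases of ten; against a gap's 0.2 kcal/mol, a barrier's own median move is 1.6 kcal/mol: twice as much or more; how true the continuum model is lies outside these numbers.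

For this pair the gap's move is 0.2 kcal/mol: within the 0.5 kcal/mol that covers eight cases of ten; the order of the two holds, with the bromo member the lower in the gas phase as in the conductor-like model of toluene.

How often such an estimate holds was counted on some computed cases of the class; for further cases it may hold less often.

A basis as small as def2-SVP describes oxidised sulfur poorly. B3LYP-D3(BJ)/def2-SVP puts the gas-phase barriers too low: on the same geometries ωB97M-V/def2-TZVP gives 21.4 kcal/mol for the 3-furyl member and 19.8 kcal/mol for the bromo member.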